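`O=[N+]([O-])c1cccc(N2[CH2:1][CH:2]=[CH:5][CH2:8]2)c1`

A: The ring nitrogen carries a benzene ring with a nitro group in the meta position, and it is bonded to both C1 and C8. Each of these two ring carbons bears a hydrogen that reacts, H1 on C1 and H8 on C8, and each is joined to one end of the C2-C5 double bond.

B: Write out the step.

A: `O=[N+]([O-])c1cccc(N2[CH2:1][CH:2]=[CH:5][CH2:8]2)c1>>O=[N+]([O-])c1cccc(-n2[cH:1][cH:2][cH:5][cH:8]2)c1.[H][H]`

B: What kind of step is that?

A: The step drawn here, read from left to right, is a loss of dihydrogen from a five-membered ring (a 1,4-elimination across the ring).

B: Which bonds change?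

A: H1-C1 and C8-H8 break, and H1-H8 forms. Within the ring, C1-C2 and C5-C8 gain double-bond character, and C2-C5 drops to a single bond.

B: Where do the structures come from?

A: The saddle point and the minima on both sides were optimised at B3LYP-D3(BJ)/def2-SVP. Every other level is a single point on those structures.

B: How high is the saddle point, then, and what does each of the other levels give for it?

A: Unless something else is named, an energy here is an electronic energy at B3LYP-D3(BJ)/def2-SVP in the gas phase and a barrier is counted from the reactant at its lowest located minimum. The step has to cross a 55.8 kcal/mol barrier in electronic energy above the reactant at its lowest located minimum at B3LYP-D3(BJ)/def2-SVP in the gas phase.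

B: Take another basis set next: B3LYP-D3(BJ)/6-31G(d)?

A: The single point there comes to a 57.8 kcal/mol barrier in electronic energy above the reactant at its lowest located minimum at B3LYP-D3(BJ)/6-31G(d)//B3LYP-D3(BJ)/def2-SVP in the gas phase.

B: And with another functional and another basis set, ωB97X-D/def2-TZVP?

A: That single point gives a 58.9 kcal/mol barrier in electronic energy above the reactant at its lowest located minimum at ωB97X-D/def2-TZVP//B3LYP-D3(BJ)/def2-SVP in the gas phase.

B: What about the two ends of the step, taken as separate molecules?

A: The loss of dihydrogen comes with a reaction energy of 13.1 kcal/mol in electronic energy between the separate, relaxed molecules of the two sides at B3LYP-D3(BJ)/def2-SVP in the gas phase. The next single point has a reaction energy of 13.7 kcal/mol in electronic energy between the separate, relaxed molecules of the two sides at B3LYP-D3(BJ)/6-31G(d)//B3LYP-D3(BJ)/def2-SVP in the gas phase. The third level has a reaction energy of 14.2 kcal/mol in electronic energy between the separate, relaxed molecules of the two sides at ωB97X-D/def2-TZVP//B3LYP-D3(BJ)/def2-SVP in the gas phase.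

B: Back to the saddle point. How far does the barrier at B3LYP-D3(BJ)/6-31G(d) stand from the one at the level of the geometry?

A: Going from B3LYP-D3(BJ)/def2-SVP to B3LYP-D3(BJ)/6-31G(d)//B3LYP-D3(BJ)/def2-SVP, in electronic energy in the gas phase, raises the barrier, counted from the reactant at its lowest located minimum, by 2.0 kcal/mol.

B: And for the remaining level?

A: Going from B3LYP-D3(BJ)/def2-SVP to ωB97X-D/def2-TZVP//B3LYP-D3(BJ)/def2-SVP, in electronic energy in the gas phase, raises the barrier, counted from the reactant at its lowest located minimum, by 3.1 kcal/mol.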